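`C[CH:7]=[N+:3]=[N-:9].C/[CH:8]=[CH:5]/C=O`

Let us take this step apart, starting with the bonds. C7-C8 forms and N9-C5 forms; these are the two new bonds. C8-C5 drops to a single bond, and C7-N3 drops to a single bond as well. You can read all of this off the labelled reaction, `C[CH:7]=[N+:3]=[N-:9].C/[CH:8]=[CH:5]/C=O>>C[C@@H:7]1[N:3]=[N:9][C@H:5](C=O)[C@H:8]1C`.

Who brings which atom? The molecule `C[CH:7]=[N+:3]=[N-:9]` carries a chain of three reacting atoms, with C7 at one end, N3 in the middle bearing the formal positive charge, and N9 at the other end bearing the formal negative charge. The molecule `C/[CH:8]=[CH:5]/C=O` brings the carbon-carbon double bond, with a methyl group on C8 and the aldehyde group on C5. So the carbon end of the chain meets the carbon with the methyl group, and the nitrogen end meets the carbon next to the aldehyde. The product is `C[C@H]1[C@H](C)N=N[C@@H]1C=O`. At the saddle point the reacting atoms form a ring of five atoms, and the aldehyde's carbonyl group lies s-cis to the reacting C8-C5 double bond.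

Now the questions for you. How high is the barrier for this step? And how far does that number depend on the level of theory at which you ask? Before any energy you need the convention: barriers are counted from the separated molecules; unless something else is named they are given in electronic energy, in the gas phase, at B3LYP-D3(BJ)/def2-SVP. The saddle point and the minima on both sides were optimised at that level, and every other level is a single point on those geometries.

What does the geometry's own level say? The optimised structures yield a barrier of 3.8 kcal/mol in electronic energy above the separated molecules at B3LYP-D3(BJ)/def2-SVP in the gas phase. The same structures yield a reaction energy of -29.6 kcal/mol in electronic energy between the separate, relaxed molecules of the two sides at B3LYP-D3(BJ)/def2-SVP in the gas phase.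

What if you leave the dispersion term out and keep everything else? You then get a barrier of 12.0 kcal/mol in electronic energy above the separated molecules at B3LYP/def2-SVP//B3LYP-D3(BJ)/def2-SVP in the gas phase. On the term itself, at B3LYP-D3(BJ)/def2-SVP, in electronic energy, the D3(BJ) dispersion term lowers the barrier, counted from the separated molecules, by 8.1 kcal/mol.

Next, stay with the same basis set and take the other level that carries the dispersion term. The single points there yield a barrier of 3.1 kcal/mol in electronic energy above the separated molecules at PBE0-D3(BJ)/def2-SVP//B3LYP-D3(BJ)/def2-SVP in the gas phase. As for the shift, set against B3LYP-D3(BJ)/def2-SVP, PBE0-D3(BJ)/def2-SVP//B3LYP-D3(BJ)/def2-SVP moves the barrier, counted from the separated molecules, by 0.8 kcal/mol, which counts as about the same, both in electronic energy in the gas phase. For the two sides of the reaction this level has a reaction energy of -37.7 kcal/mol in electronic energy between the separate, relaxed molecules of the two sides at PBE0-D3(BJ)/def2-SVP//B3LYP-D3(BJ)/def2-SVP in the gas phase.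

Now turn to the two levels with the other basis set. One of them has a barrier of 8.8 kcal/mol in electronic energy above the separated molecules at M06-2X/def2-TZVP//B3LYP-D3(BJ)/def2-SVP in the gas phase. Which way is the shift? Set against B3LYP-D3(BJ)/def2-SVP, M06-2X/def2-TZVP//B3LYP-D3(BJ)/def2-SVP raises the barrier, counted from the separated molecules, by 5.0 kcal/mol, both in electronic energy in the gas phase. Its companion number is a reaction energy of -32.2 kcal/mol in electronic energy between the separate, relaxed molecules of the two sides at M06-2X/def2-TZVP//B3LYP-D3(BJ)/def2-SVP in the gas phase.

One level remains, and it has a barrier of 7.9 kcal/mol in electronic energy above the separated molecules at ωB97M-V/def2-TZVP//B3LYP-D3(BJ)/def2-SVP in the gas phase. For the two sides it has a reaction energy of -36.1 kcal/mol in electronic energy between the separate, relaxed molecules of the two sides at ωB97M-V/def2-TZVP//B3LYP-D3(BJ)/def2-SVP in the gas phase. And the shift? Set against B3LYP-D3(BJ)/def2-SVP, ωB97M-V/def2-TZVP//B3LYP-D3(BJ)/def2-SVP raises the barrier, counted from the separated molecules, by 4.1 kcal/mol, both in electronic energy in the gas phase.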